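The step to read is `CC[S@:2](=O)[O:7][CH2:6][CH:4]=[C:9](C)C>>CC[S@:2](=O)(=[O:7])[C:9](C)(C)[CH:4]=[CH2:6]`. As drawn, from left to right, this step is a [2,3] rearrangement of an allyl sulfinate to an allyl sulfone. On the left, sulfur S2 carries an ethyl group, one doubly bonded oxygen and the single-bonded oxygen O7. O7 is bonded to the methylene carbon C6, and C6 sits next to the alkene carbon C4, which bears one hydrogen. C4 is double-bonded to C9, and C9 carries two methyl groups and no hydrogen. The new bond is C9-S2, which joins sulfur to the carbon with the two methyl groups. C6-O7 breaks. C4-C6 rises to a double bond, C9-C4 drops to a single bond, and O7-S2 rises to a double bond. At the saddle point the reacting atoms S2, O7, C6, C4 and C9 form a ring of five atoms. In the product S2 bears two doubly bonded oxygens, and C9, with its two methyl groups, bears S2 and a vinyl group made of C4 and C6. Counted from the reactant at its lowest located minimum: electronic energies, gas phase, geometries from B3LYP-D3(BJ)/def2-SVP throughout. This step's barrier is 32.6 kcal/mol at B3LYP-D3(BJ)/def2-SVP and 26.3 kcal/mol at B3LYP-D3(BJ)/def2-TZVP: it moves by -6.3 kcal/mol. The 38 steps of its class computed alike show -7.2 kcal/mol in the median for that change, eight of ten between -7.8 kcal/mol and -6.3 kcal/mol: this step lies at the upper edge of that span. For a next step computed alike expect the barrier at B3LYP-D3(BJ)/def2-TZVP within 0.9 kcal/mol of its barrier at B3LYP-D3(BJ)/def2-SVP plus the class's median: in the class itself that held for eight of ten or more of the steps. With nothing added this step's barriers at B3LYP-D3(BJ)/def2-SVP and at B3LYP-D3(BJ)/def2-TZVP lie 6.3 kcal/mol apart; the class's median added gives a sum of 25.4 kcal/mol, 0.9 kcal/mol away: within the allowance. None of the 38 steps counted is this step.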